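`CC(C)(C)[C:9](/[CH:6]=[CH:1]\[CH:2]=[CH2:5])=[O:8]`

Bonds to keep straight for this one: C5-O8 forms, and it is the only new bond in the step. No bond breaks outright. The remaining changes are shifts of double bonds along the chain. As drawn, C5-C2 drops to a single bond, C2-C1 rises to a double bond, C1-C6 drops to a single bond, C6-C9 rises to a double bond, and C9-O8 drops to a single bond.

The starting material is `[CH2:5]=[CH:2]/[CH:1]=[CH:6]\[C:9](=[O:8])C(C)(C)C`, a dienone with a tert-butyl group on the carbonyl carbon C9. The chain runs O8, C9, C6, C1, C2, C5. The C1-C6 double bond is drawn cis. Joining the two chain ends gives `CC(C)(C)[C:9]1=[CH:6][CH:1]=[CH:2][CH2:5][O:8]1`, a six-membered ring holding one oxygen, with the tert-butyl group still on C9 and a methylene group at C5 next to O8. With labels the whole step is `CC(C)(C)[C:9](/[CH:6]=[CH:1]\[CH:2]=[CH2:5])=[O:8]>>CC(C)(C)[C:9]1=[CH:6][CH:1]=[CH:2][CH2:5][O:8]1`.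

The saddle point and the minima on both sides were optimised at B3LYP-D3(BJ)/def2-SVP. Every other level here is a single point on those geometries. Questions for later use: how high is the barrier at the geometry's own level, and what does each of the other four levels do to that number?

Convention before any energy: energies are given in electronic energy at B3LYP-D3(BJ)/def2-SVP in the gas phase, unless something else is named, and a barrier is counted from the reactant at its lowest located minimum.

Shifts come ahead of the absolute values, starting with the same functional in the other basis set. Set against B3LYP-D3(BJ)/def2-SVP, B3LYP-D3(BJ)/6-31G(d)//B3LYP-D3(BJ)/def2-SVP moves the barrier, counted from the reactant at its lowest located minimum, by 0.2 kcal/mol, which counts as about the same, both in electronic energy in the gas phase. Next in my order comes the first of the three triple-zeta levels. Set against B3LYP-D3(BJ)/def2-SVP, M06-2X/def2-TZVP//B3LYP-D3(BJ)/def2-SVP raises the barrier, counted from the reactant at its lowest located minimum, by 2.1 kcal/mol, both in electronic energy in the gas phase. Then the second of them. Set against B3LYP-D3(BJ)/def2-SVP, PBE0-D3(BJ)/def2-TZVP//B3LYP-D3(BJ)/def2-SVP lowers the barrier, counted from the reactant at its lowest located minimum, by 1.4 kcal/mol, both in electronic energy in the gas phase. And the third. Set against B3LYP-D3(BJ)/def2-SVP, ωB97M-V/def2-TZVP//B3LYP-D3(BJ)/def2-SVP moves the barrier, counted from the reactant at its lowest located minimum, by 1.0 kcal/mol, which counts as about the same, both in electronic energy in the gas phase.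

Now the barriers themselves, same order of levels, for the ring closure at C5-O8: on the geometries optimised at B3LYP-D3(BJ)/def2-SVP, the saddle point's and those of the minima on both sides, the barrier in electronic energy above the reactant at its lowest located minimum in the gas phase comes to 21.8 kcal/mol at B3LYP-D3(BJ)/def2-SVP, 21.6 kcal/mol at B3LYP-D3(BJ)/6-31G(d), 24.0 kcal/mol at M06-2X/def2-TZVP, 20.5 kcal/mol at PBE0-D3(BJ)/def2-TZVP and 22.8 kcal/mol at ωB97M-V/def2-TZVP.

What about the energy balance between open chain and ring? At the geometry's own level the calculation finds a reaction energy in electronic energy between the separate, relaxed molecules of the two sides at B3LYP-D3(BJ)/def2-SVP in the gas phase that comes to -0.3 kcal/mol. With the other basis set I have a reaction energy in electronic energy between the separate, relaxed molecules of the two sides at B3LYP-D3(BJ)/6-31G(d)//B3LYP-D3(BJ)/def2-SVP in the gas phase that comes to 0.6 kcal/mol. The next single point yields a reaction energy in electronic energy between the separate, relaxed molecules of the two sides at M06-2X/def2-TZVP//B3LYP-D3(BJ)/def2-SVP in the gas phase that comes to -3.6 kcal/mol. After that comes a reaction energy in electronic energy between the separate, relaxed molecules of the two sides at PBE0-D3(BJ)/def2-TZVP//B3LYP-D3(BJ)/def2-SVP in the gas phase that comes to -3.5 kcal/mol. The remaining entry in my notes is a reaction energy in electronic energy between the separate, relaxed molecules of the two sides at ωB97M-V/def2-TZVP//B3LYP-D3(BJ)/def2-SVP in the gas phase that comes to -2.7 kcal/mol.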